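Two bonds have to change in `F[B-:7](F)([CH2:4][CH:3]=[CH2:5])[N+:9](Cc1ccc(Br)cc1)=[CH2:1]>>F[B:7](F)[N:9](Cc1ccc(Br)cc1)[CH2:1][CH2:5][CH:3]=[CH2:4]`: C5-C1 has to be made, and C4-B7 has to be broken. As drawn, from left to right, this step is a transfer of the allyl group from boron to the imine carbon within the adduct of an allylborane with an imine, over a ring of six, giving an aminoborane.

In the adduct, B7 has four bonds, to two fluorines, to C4 of the allyl group and to N9, and it bears the formal negative charge. N9 bears the formal positive charge. Besides B7, it carries a para-bromobenzyl group, and a double bond joins it to C1, a methylene end. The allyl group runs from C4, a methylene carbon on boron, through C3, which has one hydrogen, to C5, a methylene end doubly bonded to C3. C3-C4 rises to a double bond, and C5-C3 drops to a single bond. N9-C1 drops to a single bond as well. In the product, N9 has three single bonds, to B7, to C1 and to the benzylic carbon, and neither N9 nor B7 has a formal charge. B7 has three bonds, to its two fluorines and to N9. From N9 the four-carbon chain reads C1, C5, C3, C4. At the saddle point, B7, C4, C3, C5, C1 and N9 form the ring of the reacting atoms, and that ring is a chair.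

No structure was relaxed in a solvent model: each such model acts on the gas-phase geometries as they are; barriers are heights above the reactant at its lowest located minimum; one level serves throughout, B3LYP-D3(BJ)/def2-SVP, and the energies are electronic. This step's barrier is 5.6 kcal/mol in the gas phase and 7.8 kcal/mol in a conductor-like polarizable continuum model of acetonitrile; that makes a shift of +2.2 kcal/mol. In the class as counted, 192 steps, the median of the shifts is +2.0 kcal/mol, and +1.1 kcal/mol to +3.1 kcal/mol is the span of eight in ten; this step belongs to those counted and lies within that span. For a further step that belongs to this class, the estimate of the barrier in the conductor-like model of acetonitrile is the value in the gas phase plus 2.0 kcal/mol; the margin on that is 1.1 kcal/mol (so far does the span reach from its median); the margin is as wide as the shift scatters in the class and says nothing of a model's accuracy; more than half of the median shift is margin here (1.1 kcal/mol of 2.0 kcal/mol): the direction carries to a further step, the size much less so. Carried out on this step, the rule gives 5.6 kcal/mol plus 2.0 kcal/mol, that is 7.6 kcal/mol; the calculation in the conductor-like model of acetonitrile gives 7.8 kcal/mol; the two lie 0.2 kcal/mol apart, inside the margin; the barrier in the gas phase, left as it is, lies 2.2 kcal/mol from the value computed in the conductor-like model of acetonitrile.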